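Look at this step with me: `FC(F)(F)c1ccc(-[n:9]2[n:6][n:3][c:8](C(F)(F)F)[n:1]2)cc1>>FC(F)(F)c1ccc([N-:9][N+:1]#[C:8]C(F)(F)F)cc1.[N:6]#[N:3]`.

The step drawn here, read from left to right, is a loss of dinitrogen from a 2-substituted tetrazole to a nitrile imine.

Which bonds have to be made, and which broken? As drawn, no two atoms that start apart end up bonded, and two bonds break: C8-N3 and N9-N6. What is the reactant? It is a five-membered ring of four nitrogens and one carbon, neutral as drawn. Where do the labels sit? N9 is bonded to N6, N6 to N3, N3 to C8, C8 to N1, and N1 closes the ring back to N9. What hangs on that ring? N9 carries a benzene ring, and a trifluoromethyl group stands para to N9 on that benzene ring. C8 carries a second trifluoromethyl group. N1, N3 and N6 carry no substituent.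

Now cut the two bonds. What comes away? The pair N3 and N6 comes away as dinitrogen, a small molecule of two atoms, and N6-N3 is drawn there as a triple bond. What is left? The nitrile imine is an open chain: the aryl group on N9, then N1, then C8, then the trifluoromethyl group. In that chain N9 bears a formal negative charge and N1 a formal positive charge, and C8-N1 is drawn as a triple bond.

The level is B3LYP-D3(BJ)/def2-SVP throughout, and the kind of energy is electronic; the structures are the gas-phase ones throughout, and a solvent model is laid on them in single-point calculations; each barrier stands above the reactant at its lowest located minimum. This step's barrier stands at 41.5 kcal/mol in a conductor-like polarizable continuum model of acetonitrile and at 42.7 kcal/mol in the SMD (solvation model based on density) continuum model of acetonitrile: a change of +1.2 kcal/mol. Taking the 274 counted steps of the class together, the barrier shifts by a median of +1.1 kcal/mol, in eight of ten steps by +0.7 kcal/mol to +1.3 kcal/mol; this step, itself counted, lies within that span. As for a further step of this class, add 1.1 kcal/mol to the value in the conductor-like model of acetonitrile, and the result estimates that step's barrier in the SMD model of acetonitrile; that estimate has a margin of 0.4 kcal/mol, the span's greatest distance from the median; no error of a continuum model is in that margin, only the spread of the shift. Carried out on this step, the rule gives 41.5 kcal/mol plus 1.1 kcal/mol, that is 42.6 kcal/mol, and the calculation in the SMD model of acetonitrile has 42.7 kcal/mol, and that leaves 0.1 kcal/mol, inside the margin; without the 1.1 kcal/mol of the rule the gap is 1.2 kcal/mol.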